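The forecaster thought at once of the methylsulfonyl group on the inner carbon of the diene. The reaction as drawn is `CS(=O)(=O)[C:6]([CH:5]=[CH2:9])=[CH2:1].Clc1ccccc1[CH:2]=[O:3]>>CS(=O)(=O)[C:6]1=[CH:5][CH2:9][C@@H:2](c2ccccc2Cl)[O:3][CH2:1]1`.

As drawn, from left to right, this step is a hetero-Diels-Alder reaction of a diene with a heterodienophile.

Partner A is `[CH2:9]=[CH:5][C:6](=[CH2:1])S(C)(=O)=O`, which bears C1, C5, C6 and C9, and partner B is `[O:3]=[CH:2]c1ccccc1Cl`, which bears C2 and O3.

What must change between the two sides? Two bonds form, C9-C2 and C1-O3, and they close a six-membered ring that holds O3. C5-C6 rises to a double bond, while C9-C5 and C6-C1 each drop to a single bond. C2-O3 drops to a single bond as well. The sulfonyl group stays on C6, and the chlorophenyl ring stays on C2, next to the ring oxygen.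

What should the new bonds look like at the saddle point? The forecaster reasoned that the sulfonyl group made the diene electron-poor. It inferred that the carbonyl group of partner B would act as the donor and the diene as the acceptor. The forecaster judged C1, the carbon beta to the sulfonyl group, to be the most electrophilic position of the diene. It expected O3 to engage that carbon strongly. The forecaster argued that C2 was itself electrophilic and that C9, on the unactivated vinyl half, was only weakly nucleophilic. It concluded that C1-O3 should be fairly short at the saddle point and that C9-C2 should stay long.

What should the climb cost, and how should the saddle point look? The forecaster assumed that a carbonyl with no acid to activate it would add to the cost. It expected the polarity match to keep that cost from becoming extreme. The forecaster pictured a saddle point that would be central in bond formation overall.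

How high is the climb? Here the level is ωB97M-V/def2-TZVP//B3LYP-D3(BJ)/def2-SVP in the gas phase, energies are told in electronic energy and a barrier is measured from the separated molecules, save where something else is named. A first figure comes from the energies of the geometry optimisation, a 10.8 kcal/mol barrier at B3LYP-D3(BJ)/def2-SVP in the gas phase, in electronic energy, above the separated molecules. For the same step the calculation then gives a 17.8 kcal/mol barrier at ωB97M-V/def2-TZVP//B3LYP-D3(BJ)/def2-SVP in the gas phase, in electronic energy, above the separated molecules, and the blind forecast of 26.0 kcal/mol for the barrier in electronic energy above the separated molecules at ωB97M-V/def2-TZVP//B3LYP-D3(BJ)/def2-SVP in the gas phase came out 8.2 kcal/mol too high.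

Where does the step end? The two sides are separated by a -29.5 kcal/mol reaction energy at ωB97M-V/def2-TZVP//B3LYP-D3(BJ)/def2-SVP in the gas phase, in electronic energy, between the separate, relaxed molecules of the two sides.

What does reaching the saddle point ask of each partner? The electronic distortion energy of partner A at B3LYP-D3(BJ)/def2-SVP in the gas phase, 27.4 kcal/mol, is larger than that of partner B, 9.6 kcal/mol. Set against these costs stands an electronic interaction energy of -26.3 kcal/mol between the two distorted partners at the transition state at B3LYP-D3(BJ)/def2-SVP in the gas phase.

What kind of path is it? Along the path the bonds change in one stage.

How long are the two new bonds at the saddle point? The optimised structure has a C9-C2 distance of 2.20 Å at the transition state, and the forecast of 2.55 Å for C9-C2 came out 0.35 Å too long.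

A C1-O3 distance of 1.84 Å belongs to the bond at the oxygen; the forecast of 2.00 Å for C1-O3 came out 0.16 Å too long.

Where do these two bonds settle? The ring closes with a C9-C2 distance of 1.55 Å at the product end of the path and a C1-O3 distance of 1.42 Å.

How far has each bond come at the saddle point? The charges are IAO charges and the bond orders are of Wiberg's kind, in the IAO basis, at B3LYP-D3(BJ)/def2-SVP. The two new bonds carry a bond order of 0.37 for C9-C2 at the transition state and a bond order of 0.49 for C1-O3. Within the carbon chain of partner A the structure has a bond order of 1.39 for C5-C6, a bond order of 1.46 for C9-C5 and a bond order of 1.35 for C6-C1. The carbonyl group of partner B has a bond order of 1.39 for C2-O3.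

Where, then, does the saddle point stand? C9-C2 stands at 38% of its change in bond order, and C1-O3 stands at 51% of its change in bond order. On average the two forming bonds stand at 44% of their change in bond order, and the blind forecast that the transition state would be central holds: the saddle point is central.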